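I start with the drawing: `N#C[C:1]1=[CH:7]CCC1=O.C[C:8](=[O:6])[O:10][OH:2]>>N#C[C@:1]12C(=O)CC[C@H:7]1[O:2]2.C[C:8]([OH:6])=[O:10]`. As drawn, from left to right, this step is an epoxidation of an alkene by a peracid (the Prilezhaev reaction).

Now the groups. The ring has five atoms. C1 and C7 share the ring double bond. C1 carries the cyano group and sits next to the ketone carbon. C7 carries one hydrogen and a ring methylene. In the second molecule, O2 carries H2 and is bonded to O10. O10 sits on C8, and C8 also holds O6 as its carbonyl oxygen, along with a methyl group.

Next, the drawn changes. Three bonds form and two break. C1-O2 forms. C7-O2 forms. H2-O6 forms. O2-H2 breaks. O2-O10 breaks. C1-C7 drops to a single bond. O10-C8 rises to a double bond. C8-O6 drops to a single bond. So O2 ends up on C1 and C7, and H2 ends up on O6. The drawn product has a three-membered ring with one oxygen, fused to the five-membered ring.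

That much I can read off. The heights and the sequence of these changes are still open, and I want both. I fix the conventions now. The level is B3LYP-D3(BJ)/def2-SVP in the gas phase and the energies are given in electronic energy, unless something else is named; a barrier is counted from the complex of the two partners. Bond orders are Wiberg bond orders in the IAO basis.

I fix on O2 and H2. At 1% of the stretch of the path in which the bonds change the electronic energy at B3LYP-D3(BJ)/def2-SVP in the gas phase is 7.9 kcal/mol above the complex of the two partners, with C1-O2 at 2.60 Å (bond order 0.03), C7-O2 at 2.26 Å (0.07), H2-O6 at 1.70 Å (0.11), O2-H2 at 1.00 Å (0.74), O2-O10 at 1.43 Å (0.95).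

Where does the transition state lie? The transition state comes at 37% of the stretch of the path in which the bonds change.

How high is it? The calculation gives a 21.7 kcal/mol barrier in electronic energy above the complex of the two partners at B3LYP-D3(BJ)/def2-SVP in the gas phase. Beside it stands a 33.3 kcal/mol barrier in electronic energy above the complex of the two partners at ωB97M-V/def2-TZVP//B3LYP-D3(BJ)/def2-SVP in the gas phase.

How far have the bonds come at that saddle point? Judged by how far the bond changes have come, the transition state is early.

Now the sequence, starting with the two ring carbons. Which of them gets its bond to O2 ahead of the other? Along the path C1-O2 lags behind C7-O2.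

At what points do these two carbon-oxygen bonds reach the middle of their change? C7-O2 reaches half of its change at 37% of the stretch of the path in which the bonds change, and C1-O2 reaches half of its change at 71% of that stretch.

That settles the carbons. On to the oxygen-oxygen bond. How does O2-O10 stand against O2-H2? Along the path O2-O10 changes before O2-H2.

And the hydrogen, does H2-O6 go with O2-H2 or apart from it? Along the path H2-O6 and O2-H2 change together. Along the path the bonds change in one stage.

Now I return to C1-O2 and C7-O2. At 75% of the stretch of the path in which the bonds change the electronic energy at B3LYP-D3(BJ)/def2-SVP in the gas phase is 4.0 kcal/mol above the complex of the two partners, with C1-O2 at 1.97 Å (bond order 0.49), C7-O2 at 1.45 Å (0.89), H2-O6 at 1.20 Å (0.51), O2-H2 at 1.31 Å (0.35), O2-O10 at 2.13 Å (0.17).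

At 75% of that stretch the path is not yet at its end: the energy there lies 48.9 kcal/mol above the minimum at the product end of the path. The whole step has a -44.9 kcal/mol reaction energy in electronic energy between the minima at the two ends of the path at B3LYP-D3(BJ)/def2-SVP in the gas phase.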